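`C=C/[CH:6]=[N+:8](/C)[CH2-:3].CC(=O)[C:7]#[CH:4]`

How do these two molecules come to make a ring, and where on the way does the barrier stand?

Let us begin with the ring of five atoms in which the bonds change: C6, N8, C3, C7 and C4. Three of them come from one partner, two from the other. Here is the step as drawn: `C=C/[CH:6]=[N+:8](/C)[CH2-:3].CC(=O)[C:7]#[CH:4]>>C=C[C@H:6]1[N:8](C)[CH2:3][C:7](C(C)=O)=[CH:4]1`.

The step drawn here, read from left to right, is a 1,3-dipolar cycloaddition of an azomethine ylide to an alkyne.

Let us go slowly and read the left side atom by atom. In `C=C/[CH:6]=[N+:8](/C)[CH2-:3]` a chain runs from C3, a methylene end with a formal negative charge, through N8, which carries a methyl group and a formal positive charge, to C6, which carries a vinyl group. N8 and C6 are joined by a double bond. In `CC(=O)[C:7]#[CH:4]`, C7 carries an acetyl group, C4 carries a hydrogen atom, and these two carbons are joined by a triple bond.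

On the right side stands `C=C[C@H:6]1[N:8](C)[CH2:3][C:7](C(C)=O)=[CH:4]1`. Two bonds form: C6-C4 and C3-C7. Each end of the chain is now tied to one carbon of the former triple bond, so a five-membered ring closes. C6-N8 is drawn double on the left and single on the right. C4-C7 is drawn triple on the left and double on the right. The acetyl group stays on C7, the methyl group stays on N8, and C6 keeps its vinyl group. Keep these labels at hand; the whole path is told in them.

Now we walk along the path, from the left side to the right.

Where on the path does the transition state lie? 17% of the stretch of the path in which the bonds change lies before the transition state.

What follows is electronic energy at B3LYP-D3(BJ)/def2-SVP in the gas phase, with each barrier counted from the complex of the two partners, wherever nothing else is named. The climb to the transition state comes out as a barrier of 2.9 kcal/mol in electronic energy above the complex of the two partners at B3LYP-D3(BJ)/def2-SVP in the gas phase. Beside it stands a barrier of 2.7 kcal/mol in electronic energy above the complex of the two partners at ωB97M-V/def2-TZVP//B3LYP-D3(BJ)/def2-SVP in the gas phase.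

Bond orders are Wiberg bond orders in the IAO basis and charges are IAO charges. How far have the two forming bonds come at the transition state? Early or late is judged here by the bond orders: on average the two forming bonds have come 19% of their way at the transition state (early under 40%, late over 60%), which makes it early; the place on the way, in per cent of the stretch, is a second measure.

Now look at C6-C4 and C3-C7: once 26% of the stretch of the path in which the bonds change lies behind, the electronic energy at B3LYP-D3(BJ)/def2-SVP in the gas phase has come to 1.8 kcal/mol above the complex of the two partners; C6-C4 measures 2.08 Å (bond order 0.45), C3-C7 measures 2.53 Å (0.23).

Do C6-C4 and C3-C7 change together, or one after the other? Along the path C3-C7 lags behind C6-C4. C6-C4 reaches half of its change at 30% of the stretch of the path in which the bonds change, and C3-C7 reaches half of its change at 51% of that stretch. The path runs in one stage.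

Now stay with C6-C4 and C3-C7 once again: once 97% of the stretch of the path in which the bonds change lies behind, the electronic energy at B3LYP-D3(BJ)/def2-SVP in the gas phase has come to 53.2 kcal/mol below the complex of the two partners; C6-C4 measures 1.54 Å (bond order 0.97), C3-C7 measures 1.53 Å (0.95).

The path goes on beyond the point at 97% of that stretch: the energy there is still 17.0 kcal/mol above the minimum at the product end of the path. The step has a reaction energy that comes to -70.2 kcal/mol in electronic energy between the minima at the two ends of the path at B3LYP-D3(BJ)/def2-SVP in the gas phase.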